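The forecaster could see two drawn molecules, the list of bonds that change, and the question that was put. It saw no energy, no distance and no bond order from the calculation. The whole step is `C=[C:7]=[CH:9]C.C[C-:3]=[N+:6]=[CH2:4]>>C=[C:7]1[CH:9](C)[C:3](C)=[N:6][CH2:4]1`.

Who are the two molecules? In the naming kept from here on, partner A is `[CH2:4]=[N+:6]=[C-:3]C`, which bears C3, C4 and N6, and partner B is `C=[C:7]=[CH:9]C`, which bears C7 and C9. In partner A, C3 carries a methyl group and the formal negative charge, N6 carries the formal positive charge, and C4 is a methylene end. In partner B, C7 is the middle carbon of the cumulated pair of double bonds and C9 is the end that carries a methyl group.

What has to happen? C9-C3 forms and C4-C7 forms, so C3, N6, C4, C7 and C9 close a ring of five atoms. The other double bond at C7 stays outside the ring as a methylene group, as the product `C=C1CN=C(C)C1C` shows.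

How high should the climb be? The forecaster reasoned that partner A belongs to a very reactive family, with an occupied frontier orbital that it thought to lie high. It reasoned that the middle carbon of partner B would rehybridize readily. From the complex of the two partners it therefore expected a low barrier.

Which contact should be the shorter one? The forecaster thought that the two methyl groups would get in the way of the contact between C9 and C3, and that C9 would have to bend a good deal to bond. It judged that C7 should be open to the small methylene end C4. It expected C4-C7 to be the shorter of the two distances and C9-C3 the longer.

Where on the path should the saddle point lie? With a low climb and a ring closure that it expected to release much energy, the forecaster reasoned that the transition state would come early.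

Now the geometry from the calculation. The saddle point shows lengths of 2.52 Å for C9-C3 and 2.44 Å for C4-C7 at the transition state. At the far end stand C9-C3 measuring 1.53 Å at the product end of the path and C4-C7 measuring 1.52 Å.

How far have the bonds changed there? A word on terms comes in here: by bond order is meant the Wiberg bond order in the IAO basis, by charge the IAO charge, at B3LYP-D3(BJ)/def2-SVP. The calculation gives a bond order of 0.20 for C9-C3 at the transition state and a bond order of 0.22 for C4-C7. Within the two partners it gives a bond order of 1.69 for C9-C7 and a bond order of 1.45 for C4-N6. As a measure of progress, on average the two forming bonds stand at 21% of their change in bond order. The calculation also gives a synchronicity of 0.97 at the transition state, and the path has a single stage.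

What does the climb cost? The convention for the energies: unless something else is named, an energy here is an electronic energy at ωB97M-V/def2-TZVP on geometries from B3LYP-D3(BJ)/def2-SVP in the gas phase, and a barrier is counted from the complex of the two partners. The calculation gives a 13.0 kcal/mol barrier in electronic energy above the complex of the two partners at ωB97M-V/def2-TZVP//B3LYP-D3(BJ)/def2-SVP in the gas phase. Beyond the saddle point it gives a reaction energy of -85.6 kcal/mol in electronic energy between the minima at the two ends of the path at ωB97M-V/def2-TZVP//B3LYP-D3(BJ)/def2-SVP in the gas phase.

What does each molecule pay for its shape at the saddle point? According to the calculation, the 10.2 kcal/mol of electronic energy to distort partner A, the 8.2 kcal/mol of electronic energy to distort partner B and the electronic interaction energy of -10.6 kcal/mol between them add up to the barrier of 7.8 kcal/mol in electronic energy above the separated molecules at B3LYP-D3(BJ)/def2-SVP in the gas phase.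

The verdicts remain, item by item. On the barrier: the blind forecast of 8.5 kcal/mol for the barrier in electronic energy above the complex of the two partners at ωB97M-V/def2-TZVP//B3LYP-D3(BJ)/def2-SVP in the gas phase came out 4.5 kcal/mol too low. On the distance between the two methyl-bearing carbons: the blind forecast of 2.50 Å for C9-C3 at the transition state came out 0.02 Å too short, which counts as a hit. On the distance at the methylene end: the forecast of 2.25 Å for C4-C7 came out 0.19 Å too short. On the place of the saddle point along the path: the blind forecast that the transition state would be early holds: the transition state is early.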